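What happens to this ring closure when the fluorine on the aldehyde is replaced by a methoxymethyl group?

Start with the drawing, `C/[CH:3]=[CH:4]/[CH:2]=[CH:5]/C.FC[CH:9]=[O:8]>>C[C@@H:3]1[CH:4]=[CH:2][C@H:5](C)[O:8][C@@H:9]1CF`. The diene `C/[CH:3]=[CH:4]/[CH:2]=[CH:5]/C` carries a methyl group on each of its end carbons, C3 and C5. The aldehyde carbon C9 carries one carbon, and that carbon holds the fluorine. In the other partner, `COCC[CH:9]=[O:8]`, the same carbon holds the methoxymethyl group instead, with two carbons between the ether oxygen and C9. The change therefore sits next to an atom that gains a bond, and it stays off the reacting atoms themselves. Two bonds form, C3-C9 and C5-O8. C4-C2 rises to a double bond, while C3-C4, C2-C5 and C9-O8 each drop to a single bond.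

The forecaster reasoned that a more electron-poor carbonyl would give a lower barrier. It expected the fluorine, so close to C9, to pull strongly on that carbonyl. The forecaster thought the distant ether oxygen would act only weakly, and that its chain would behave much like a plain alkyl group. The forecaster concluded that the fluoro member would have the lower barrier, and it guessed a value for the gap.

Unless something else is named, barriers are counted from the separated molecules and given in electronic energy, in the gas phase, at ωB97M-V/def2-TZVP//B3LYP-D3(BJ)/def2-SVP. The blind forecast that the fluoro member would have the lower barrier holds: the barrier in electronic energy above the separated molecules at ωB97M-V/def2-TZVP//B3LYP-D3(BJ)/def2-SVP in the gas phase for the fluoro member, 19.9 kcal/mol, is lower than that for the methoxymethyl member, 24.7 kcal/mol. On the size of the gap, the blind forecast of 2.5 kcal/mol for the gap by which the fluoro member would lie below the other, both barriers taken in electronic energy above the separated molecules at ωB97M-V/def2-TZVP//B3LYP-D3(BJ)/def2-SVP in the gas phase, came out 2.3 kcal/mol too small. As a single difference between the two aldehydes, the barrier in electronic energy above the separated molecules at ωB97M-V/def2-TZVP//B3LYP-D3(BJ)/def2-SVP in the gas phase of the fluoro member lies 4.8 kcal/mol below that of the methoxymethyl member.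

Now take the transition states, beginning with C3-C9, the bond at the carbon beside the changed group, and then C5-O8. Bond orders are Wiberg bond orders in the IAO basis, at B3LYP-D3(BJ)/def2-SVP. Setting the two members side by side, the two members are about the same in the C3-C9 distance, the C5-O8 distance, the mean share of their change in bond order that the two forming bonds have made and the synchronicity, all at the transition state. As for the position on the path, the transition state is central in both members.

The step ends at the ring products `C[C@@H]1C=C[C@H](C)O[C@@H]1CF` and `COCC[C@@H]1O[C@H](C)C=C[C@@H]1C`, and there the reaction energy in electronic energy between the separate, relaxed molecules of the two sides at ωB97M-V/def2-TZVP//B3LYP-D3(BJ)/def2-SVP in the gas phase for the methoxymethyl member, -26.4 kcal/mol, is higher than that for the fluoro member, -29.8 kcal/mol. Finally, the barrier in electronic energy above the separated molecules at B3LYP-D3(BJ)/def2-SVP in the gas phase for the methoxymethyl member, 20.2 kcal/mol, is higher than that for the fluoro member, 14.0 kcal/mol.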